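`C/[CH:4]=[S+:3]/[O-:6].FC(F)(F)[C:9]#[C:1]C(F)(F)F>>C[C@@H:4]1[S:3][O:6][C:1](C(F)(F)F)=[C:9]1C(F)(F)F`

`CC(=O)c1ccc(/[CH:4]=[S+:3]/[O-:6])cc1.FC(F)(F)[C:9]#[C:1]C(F)(F)F>>CC(=O)c1ccc([C@@H:4]2[S:3][O:6][C:1](C(F)(F)F)=[C:9]2C(F)(F)F)cc1`

The pair shown is made of two reactions of a single class: from left to right as drawn, a 1,3-dipolar cycloaddition of a sulfine (a thiocarbonyl oxide) to an alkyne each time.

The single change between the two reactions is the group on C4: the methyl member carries a methyl group there, the 4-acetylphenyl member a 4-acetylphenyl group. On the left-hand side of each reaction stand two separate molecules. One is the sulfine, in which C4 is double-bonded to S3, and S3, with a formal positive charge, is bonded to O6, with a formal negative charge. The other is the alkyne, the same molecule in the methyl member and in the 4-acetylphenyl member, with a triple bond C9-C1 and a trifluoromethyl group on each of these two carbons. On the right-hand side stands one molecule, a neutral five-membered ring of C4, S3, O6, C1 and C9. It has two bonds that the left-hand side lacks: C4-C9 forms, joining the sulfine's carbon to one alkyne carbon, and O6-C1 forms, joining the sulfine's oxygen to the other. C4-S3 drops to a single bond, C9-C1 is a double bond in the ring, and the formal charges on S3 and O6 are gone. The changed group is bonded to C4 on both sides, so it sits on an atom whose bonds change: on the left at the carbon of the sulfine, on the right at the ring carbon bonded to S3 and C9. In the 4-acetylphenyl member the acetyl group lies further off, on the phenyl ring opposite the carbon bonded to C4.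

A reaction energy is, for both members, the difference between the separate, relaxed molecules of the two sides, left-hand side subtracted from right-hand side; structures are not part of the comparison: reactants and products are those of B3LYP-D3(BJ)/def2-SVP, and so are the harmonic frequencies; what is compared throughout is the reaction energy at B3LYP-D3(BJ)/def2-SVP in the gas phase; reaction energies are ranked with their signs, the more negative being the lower, and not ranked at 1.0 kcal/mol or less apart; a molecule's zero-point-corrected energy takes in, beside the electronic energy, the energy that its harmonic vibrations keep at absolute zero.

In electronic energy, -71.8 kcal/mol is computed as the reaction energy of the methyl member, -68.5 kcal/mol as that of the 4-acetylphenyl member: the methyl member is lower in reaction energy by 3.3 kcal/mol.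

For the reaction energy in the zero-point-corrected energy the calculation returns -67.7 kcal/mol for the methyl member and -64.9 kcal/mol for the 4-acetylphenyl member: a difference of 2.8 kcal/mol, and the methyl member lies lower.

Subtracting the methyl member's reaction energy from the 4-acetylphenyl member's gives the energy of a formal exchange: the 4-acetylphenyl member's reaction forwards, the methyl member's backwards.

On going from electronic energy to the zero-point-corrected energy the reaction energy of the methyl member shifts by +4.1 kcal/mol, the one of the 4-acetylphenyl member by +3.6 kcal/mol; with its sign, the difference is +3.3 kcal/mol before and +2.8 kcal/mol after the change, 0.5 kcal/mol apart.

The count for this class covers 566 pairs built from 461 reactions: the median sizes are 4.3 kcal/mol for the shift of a reaction energy and 0.2 kcal/mol for the change of a difference; in eight pairs out of ten the change stays at 0.3 kcal/mol or less; a lower member can be named in electronic energy in 435 pairs: in the zero-point-corrected energy the same member is lower in 422, the other in none, and the call is too close in 13; this pair is part of that count.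

Given a further pair from this class, estimate the difference in the zero-point-corrected energy by the one in electronic energy; eight times out of ten the two lie within 0.3 kcal/mol; the lower member stays the lower in 422 of 435 pairs that can be ranked; for a single reaction energy the median shift is 4.3 kcal/mol, two times the difference's 0.2 kcal/mol or more; agreement between the two settings is counted; the accuracy of the harmonic treatment is a separate matter.

This pair: a change of 0.5 kcal/mol in the difference, outside the 0.3 kcal/mol that covers eight pairs in ten; and the methyl member keeps the lower reaction energy from electronic energy to the zero-point-corrected energy.

How often such an estimate holds was counted on some computed cases of the class; for further cases it may hold less often.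

The def2-SVP basis is too small for the bonds of oxidised sulfur. The electronic reaction energies are better taken from ωB97M-V/def2-TZVP, which on the same geometries gives -59.5 kcal/mol for the methyl member and -59.0 kcal/mol for the 4-acetylphenyl member. By those values the two reaction energies are too close to rank. With zero-point energy, by the same corrections as above, they become -55.4 kcal/mol for the methyl member and -55.4 kcal/mol for the 4-acetylphenyl member, so there the two reaction energies are too close to rank.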